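`CC(C)O/[CH:8]=[CH:2]\[CH2:5][O:6][C:9]#[N:7]>>CC(C)O[C@@H:8]([CH:2]=[CH2:5])[N:7]=[C:9]=[O:6]`

`CC(=O)O/[CH:8]=[CH:2]\[CH2:5][O:6][C:9]#[N:7]>>CC(=O)O[C@H:8]([CH:2]=[CH2:5])[N:7]=[C:9]=[O:6]`

As drawn, from left to right, either reaction is a [3,3]-sigmatropic rearrangement of an allylic cyanate or thiocyanate to an isocyanate or isothiocyanate.

The two structures differ in one group, the group on C8: an isopropoxy group in the isopropoxy member, an acetoxy group in the acetoxy member. Each group is attached to C8 through an oxygen atom, which carries an isopropyl group in the isopropoxy member and an acetyl group in the acetoxy member. The rest of the two reactants is identical: C8 is double-bonded to C2, C2 is bonded to the methylene carbon C5, and C5 carries the cyanate group through O6, with O6 bonded to C9 and C9 triply bonded to N7. In each member, N7-C8 forms and O6-C5 breaks. C2-C8 drops to a single bond, C5-C2 rises to a double bond, C9-O6 rises to a double bond, and the N7-C9 triple bond becomes a double bond. The varied group therefore sits directly on an atom that gains a bond, and none of its own bonds forms or breaks. In each product, C8 bears the varied group, a hydrogen, N7 of an isocyanate group, and a vinyl group made up of C2 and C5.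

No lower barrier is named where the two lie within 1.0 kcal/mol; either member's barrier starts from the reactant at its lowest located minimum; each structure is the one optimised at B3LYP-D3(BJ)/def2-SVP, whatever the level of its energy; the barriers are told in electronic energy, in the gas phase.

For the isopropoxy member the barrier at B3LYP-D3(BJ)/def2-SVP is 9.3 kcal/mol, for the acetoxy member it is 14.3 kcal/mol: the isopropoxy member has the lower one, by 5.0 kcal/mol.

The isopropoxy member's barrier stands at 6.8 kcal/mol and the acetoxy member's at 11.5 kcal/mol at B3LYP-D3(BJ)/def2-TZVP: the isopropoxy member has the lower one, by 4.7 kcal/mol.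

Going from B3LYP-D3(BJ)/def2-SVP to B3LYP-D3(BJ)/def2-TZVP, the barrier of the isopropoxy member moves by -2.5 kcal/mol, that of the acetoxy member by -2.8 kcal/mol: the gap (the acetoxy member's barrier less the isopropoxy member's) goes from +5.0 kcal/mol to +4.7 kcal/mol and so moves by 0.3 kcal/mol.

With 206 pairs of 148 reactions of this class counted, a barrier's move has a median size of 2.0 kcal/mol, a gap's move one of 0.4 kcal/mol, and eight of ten gaps move by no more than 0.7 kcal/mol; among the 141 pairs with a called gap at B3LYP-D3(BJ)/def2-SVP the order is the same at B3LYP-D3(BJ)/def2-TZVP for 134, the other way round for none and too close to call for 7; this pair is one of those counted.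

As for a further pair of this class, the gap at B3LYP-D3(BJ)/def2-TZVP is usually found within 0.7 kcal/mol of the gap at B3LYP-D3(BJ)/def2-SVP; the barriers themselves move at least twice as far: 2.0 kcal/mol in the median against 0.4 kcal/mol; the 0.7 kcal/mol comes from the spread of the gaps' moves and holds nothing of the error of either level.

For this pair the gap's move is 0.3 kcal/mol: within the 0.7 kcal/mol of eight in ten; the isopropoxy member has the lower barrier at B3LYP-D3(BJ)/def2-SVP and at B3LYP-D3(BJ)/def2-TZVP alike: the order holds.

How often such an estimate holds was counted on some computed cases of the class; for further cases it may hold less often.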